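I read the bonds to make and break off this drawing: `C[CH2:3][OH:6].N#Cc1cccc([C:2](C(F)(F)F)=[O:5])c1>>C[CH:3]=[O:6].N#Cc1cccc([C@H:2](C(F)(F)F)[OH:5])c1`. H3-C2 forms and H6-O5 forms. H3-C3 breaks and O6-H6 breaks. C3-O6 rises to a double bond. C2-O5 drops to a single bond. So H3 travels from carbon to carbon, and H6 travels from oxygen to oxygen. C2 carries the trifluoromethyl group and the ring with the cyano group; C3 carries the methyl group. The step drawn here, read from left to right, is an uncatalysed transfer of two hydrogens from an alcohol to a carbonyl group.

I have three open questions. How high is the saddle point that passes H3 and H6 across? Which number do I call the barrier once I leave bare electronic energy? Where does the step end? I take them in that order.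

I need a convention for the first answer. Unless something else is named, barriers are counted from the separated molecules and given in electronic energy, in the gas phase, at ωB97M-V/def2-TZVP//B3LYP-D3(BJ)/def2-SVP. On that footing the step faces a 25.9 kcal/mol barrier in electronic energy above the separated molecules at ωB97M-V/def2-TZVP//B3LYP-D3(BJ)/def2-SVP in the gas phase.

I commit to that as my starting number and walk through the kinds of energy one at a time. The first term on that walk is the vibrational energy that a molecule keeps even in its lowest state. With that term included, the step faces a 22.6 kcal/mol barrier in electronic energy with zero-point energy above the separated molecules at ωB97M-V/def2-TZVP//B3LYP-D3(BJ)/def2-SVP in the gas phase. At B3LYP-D3(BJ)/def2-SVP in the gas phase, electronic energy with zero-point energy in place of electronic energy lowers the barrier, counted from the separated molecules, by 3.3 kcal/mol.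

Enthalpy is my next stop. The calculation assigns the step a 21.8 kcal/mol barrier in enthalpy above the separated molecules at ωB97M-V/def2-TZVP//B3LYP-D3(BJ)/def2-SVP in the gas phase. At B3LYP-D3(BJ)/def2-SVP in the gas phase, enthalpy in place of electronic energy lowers the barrier, counted from the separated molecules, by 4.1 kcal/mol.

Free energy comes next, and I begin with the harmonic treatment. The step then carries a 35.1 kcal/mol barrier in free energy (harmonic, 1 atm) above the separated molecules at ωB97M-V/def2-TZVP//B3LYP-D3(BJ)/def2-SVP in the gas phase. At B3LYP-D3(BJ)/def2-SVP in the gas phase, free energy (harmonic, 1 atm) in place of electronic energy raises the barrier, counted from the separated molecules, by 9.2 kcal/mol.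

Now I change the treatment of the low modes. The same saddle point carries a 35.8 kcal/mol barrier in free energy (low modes after Grimme, 1 atm) above the separated molecules at ωB97M-V/def2-TZVP//B3LYP-D3(BJ)/def2-SVP in the gas phase. At B3LYP-D3(BJ)/def2-SVP in the gas phase, free energy (low modes after Grimme, 1 atm) in place of electronic energy raises the barrier, counted from the separated molecules, by 9.9 kcal/mol.

The standard state is the last choice on my way. I switch it for the harmonic treatment. That version stands as a 33.2 kcal/mol barrier in free energy (harmonic, 1 M) above the separated molecules at ωB97M-V/def2-TZVP//B3LYP-D3(BJ)/def2-SVP in the gas phase. At B3LYP-D3(BJ)/def2-SVP in the gas phase, free energy (harmonic, 1 M) in place of electronic energy raises the barrier, counted from the separated molecules, by 7.3 kcal/mol. I switch it for the low-mode treatment too. Here I write down a 33.9 kcal/mol barrier in free energy (low modes after Grimme, 1 M) above the separated molecules at ωB97M-V/def2-TZVP//B3LYP-D3(BJ)/def2-SVP in the gas phase. At B3LYP-D3(BJ)/def2-SVP in the gas phase, free energy (low modes after Grimme, 1 M) in place of electronic energy raises the barrier, counted from the separated molecules, by 8.0 kcal/mol.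

I leave the barriers here. Where does the step lead? The path ends with a -7.4 kcal/mol reaction energy in electronic energy between the minima at the two ends of the path at B3LYP-D3(BJ)/def2-SVP in the gas phase. It also shows a -9.7 kcal/mol reaction energy in electronic energy between the minima at the two ends of the path at ωB97M-V/def2-TZVP//B3LYP-D3(BJ)/def2-SVP in the gas phase.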